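The forecaster thought first of a cycloaddition in which a four-carbon diene adds across the carbonyl group of an aldehyde. The structures are `Br[C:2]([CH:3]=[CH2:4])=[CH2:6]` and `COC[CH:9]=[O:5]`, and the product is `COC[C@H:9]1[CH2:4][CH:3]=[C:2](Br)[CH2:6][O:5]1`. Read off the drawings, two new bonds are needed. C4-C9 forms between the unsubstituted end of the diene and the carbonyl carbon. C6-O5 forms between the methylene end next to the bromine-bearing carbon and the carbonyl oxygen. The product is a six-membered ring holding one oxygen, with bromine on C2 and the methoxymethyl group on C9. C3-C2 rises to a double bond. C4-C3 drops to a single bond, C2-C6 drops to a single bond, and C9-O5 drops to a single bond.

The forecaster reasoned that the carbonyl group is polarised, so that the diene terminus would attack the carbonyl carbon readily. It reasoned that the oxygen lone pairs would push back against the other diene terminus. The carbon-carbon contact at the transition state was therefore expected to be the tighter one, and the carbon-oxygen contact was expected to be the longer one.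

On the barrier, the forecaster argued that the substituents would give no real help. Bromine was thought to pull electron density out of the diene, which should make it a poorer partner for a carbonyl group. The forecaster judged that the methoxymethyl group would do next to nothing to switch the aldehyde on. It concluded that the climb should come out above that of an all-carbon cycloaddition with a good partner.

On the look of the transition state, the forecaster pictured both new bonds as still some way from their final lengths. It reasoned that the ring would already have taken shape. Its guess for the position was central.

Now to the computed result, starting with names: partner A is `[CH2:4]=[CH:3][C:2](=[CH2:6])Br`, which bears C2, C3, C4 and C6, and partner B is `COC[CH:9]=[O:5]`, which bears O5 and C9. The reacting atoms form a ring of six atoms at the transition state, in the endo arrangement, and along the path the bonds change in one stage.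

The geometry comes before any energy. The optimised saddle point has C4-C9 measuring 2.03 Å at the transition state. On this carbon-carbon distance, the forecast of 2.05 Å for C4-C9 is 0.02 Å longer than the calculated value and counts as a hit. For reference, the finished ring shows C4-C9 measuring 1.53 Å at the product end of the path.

The other new contact is the one to oxygen. Here the calculation finds C6-O5 measuring 2.03 Å at the transition state. The forecast of 2.27 Å for C6-O5 is 0.24 Å longer than the calculated value. In the finished ring the same contact appears as C6-O5 measuring 1.41 Å at the product end of the path.

Lengths of bonds between different elements are awkward to set side by side, and bond orders are the handier yardstick. A word on definitions: bond orders are Wiberg bond orders in the IAO basis and charges are IAO charges, at B3LYP-D3(BJ)/def2-SVP. By that yardstick, the bond order of C6-O5 at the transition state, 0.37, is smaller than that of C4-C9, 0.46. Expressed as progress, C4-C9 has covered 47% of the way to its product bond order at the transition state, and C6-O5 has covered 38% of the way to its product bond order. The overall measure is a synchronicity of 0.90 at the transition state. The bonds inside the two partners are changing as well: the diene backbone carries a bond order of 1.41 for C4-C3 at the transition state, a bond order of 1.40 for C3-C2 and a bond order of 1.46 for C2-C6. The carbonyl group stands at a bond order of 1.44 for C9-O5. For the forming bonds as a pair, on average the two forming bonds stand at 42% of their change in bond order. As to where the saddle point sits along the way, the blind forecast that the transition state would be central holds: the transition state is central.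

Some electron density moves between the two molecules as well: partner A has given up 0.17 e of charge at the transition state.

What remains is the height of the climb. The convention for the energies: barriers are counted from the separated molecules; unless something else is named they are given in electronic energy, in the gas phase, at ωB97M-V/def2-TZVP//B3LYP-D3(BJ)/def2-SVP. The product side lies at a reaction energy in electronic energy between the separate, relaxed molecules of the two sides at ωB97M-V/def2-TZVP//B3LYP-D3(BJ)/def2-SVP in the gas phase that comes to -30.8 kcal/mol. At the geometry level, the cost can be split into parts: the 25.7 kcal/mol of electronic energy to distort partner A, the 13.6 kcal/mol of electronic energy to distort partner B and the electronic interaction energy of -21.4 kcal/mol between them add up to the barrier of 17.9 kcal/mol in electronic energy above the separated molecules at B3LYP-D3(BJ)/def2-SVP in the gas phase. The refined single-point energy yields a barrier in electronic energy above the separated molecules at ωB97M-V/def2-TZVP//B3LYP-D3(BJ)/def2-SVP in the gas phase that comes to 23.3 kcal/mol. Against that figure, the blind forecast of 27.0 kcal/mol for the barrier in electronic energy above the separated molecules at ωB97M-V/def2-TZVP//B3LYP-D3(BJ)/def2-SVP in the gas phase lies 3.7 kcal/mol over the calculated value.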